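`C[C:6](=[CH2:7])[CH-:9][N+:5]#[C:8]C(F)(F)F>>C[C:6]1=[CH:9][N:5]=[C:8](C(F)(F)F)[CH2:7]1`

`COC(=O)c1ccc([C:8]#[N+:5][CH-:9][C:6](C)=[CH2:7])cc1>>COC(=O)c1ccc([C:8]2=[N:5][CH:9]=[C:6](C)[CH2:7]2)cc1`

Each of the two reactions drawn here, read from left to right, is a 1,5-electrocyclisation of a C-vinyl nitrile ylide.

The trifluoromethyl member and the 4-(methoxycarbonyl)phenyl member share one open chain of five atoms, running C7, C6, C9, N5, C8. In both, C7 is a terminal methylene end joined to C6 by a double bond, and C6 carries a methyl group. C9 bears one hydrogen and the formal negative charge. N5 bears the formal positive charge and is joined to C8 by a triple bond. The bond changes are the same in both members. The two ends of the chain meet: C8-C7 forms, and it is the one new bond of the reaction. C6-C7 drops to a single bond, and C9-C6 rises to a double bond. As drawn, N5 and C8 are joined by a double bond in each product, and no bond is broken. One group differs between the members, the substituent on C8. In the trifluoromethyl member it is a carbon bearing three fluorines. In the 4-(methoxycarbonyl)phenyl member it is a benzene ring with the ester group para to the point of attachment. This group sits directly on a reacting atom: C8 is the carbon that gains the bond to C7. Each product is a neutral five-membered ring of four carbons and one nitrogen. The methyl group and the varied group remain on that ring as substituents.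

Both members' barriers are counted from the reactant at its lowest located minimum; no lower barrier is named where the two lie within 1.0 kcal/mol; all barriers here are electronic energies in the gas phase; the geometries come from B3LYP-D3(BJ)/def2-SVP for both levels. For the trifluoromethyl member the barrier at B3LYP-D3(BJ)/def2-SVP is 15.0 kcal/mol, for the 4-(methoxycarbonyl)phenyl member it is 12.6 kcal/mol: the 4-(methoxycarbonyl)phenyl member has the lower one, by 2.4 kcal/mol. The trifluoromethyl member comes to a barrier of 13.3 kcal/mol at ωB97M-V/def2-TZVP, the 4-(methoxycarbonyl)phenyl member to one of 10.4 kcal/mol; the gap is 2.9 kcal/mol, and the lower barrier is the 4-(methoxycarbonyl)phenyl member's. With the change of level the trifluoromethyl member's barrier moves by -1.7 kcal/mol and the 4-(methoxycarbonyl)phenyl member's by -2.2 kcal/mol; with its sign, as the 4-(methoxycarbonyl)phenyl member's barrier less the trifluoromethyl member's, the gap reads -2.4 kcal/mol and then -2.9 kcal/mol: a move of 0.5 kcal/mol. Across 112 counted pairs of 98 reactions in this class, a gap moves by 0.4 kcal/mol in the median where a barrier moves by 2.3 kcal/mol (sizes alone), and by 0.8 kcal/mol or less in eight pairs of ten; where the gap is called at B3LYP-D3(BJ)/def2-SVP, in 57 pairs, the order holds at ωB97M-V/def2-TZVP in 44, turns in none and is too close to call in 13; this pair is one of those counted. Where a further pair of the class comes in, the gap at B3LYP-D3(BJ)/def2-SVP carries over to ωB97M-V/def2-TZVP as it is, within 0.8 kcal/mol in eight cases of ten; the barriers themselves move at least twice as far: 2.3 kcal/mol in the median against 0.4 kcal/mol; the 0.8 kcal/mol comes from the spread of the gaps' moves and holds nothing of the error of either level. This pair's gap moves by 0.5 kcal/mol, within the 0.8 kcal/mol that eight of ten keep; the order of the two holds, with the 4-(methoxycarbonyl)phenyl member the lower at B3LYP-D3(BJ)/def2-SVP as at ωB97M-V/def2-TZVP.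

How often such an estimate holds was counted on some computed cases of the class; for further cases it may hold less often.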